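The question is to follow the step `CC(C)(C)[CH:4]=[N+:9]=[N-:2].COC(=O)C[C:6]#[CH:5]>>COC(=O)C[C:6]1=[CH:5][N:2]=[N:9][C@@H:4]1C(C)(C)C` along its path from the reactant end to the product end, and to say where its transition state lies and how high its barrier is.

The reacting atoms form a ring of five atoms: C4, N9 and N2 stand in one reactant, C5 and C6 in the other. In the one reactant, C4 bears a tert-butyl group and one hydrogen and is double-bonded to N9, which carries a formal positive charge, while the terminal N2 carries a formal negative charge. In the other reactant, C5 is the terminal carbon with one hydrogen and is triple-bonded to C6, and C6 bears a methylene group attached to the methyl ester. Two bonds form, C4-C6 and N2-C5, and they close the ring. In the drawn product the ring runs from C4 to C6, C5, N2, N9 and back to C4, and neither nitrogen carries a formal charge. C4-N9 is drawn double on the left and single on the right, C6-C5 triple on the left and double on the right, and N9-N2 double on both sides.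

As drawn, from left to right, this step is a 1,3-dipolar cycloaddition of a diazo compound to an alkyne.

The path runs in one stage. Energies are given in electronic energy at B3LYP-D3(BJ)/def2-SVP in the gas phase and a barrier is counted from the complex of the two partners, unless something else is named. By bond order is meant the Wiberg bond order in the IAO basis.

The atoms to look at are C4 and C6, and N2 and C5. 26% into the stretch of the path in which the bonds change, the electronic energy at B3LYP-D3(BJ)/def2-SVP in the gas phase stands at 16.6 kcal/mol above the complex of the two partners; C4-C6 is 2.39 Å long (bond order 0.21), N2-C5 is 2.35 Å long (0.20).

Where does the transition state lie? The transition state is reached at 33% of the stretch of the path in which the bonds change. Judged by how far the bond changes have come at the transition state, 26% on average (under 40% early, over 60% late), the transition state is early; the per cent of the stretch says where it lies on the way, which is another measure.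

How high is that point? The calculation gives a barrier of 17.2 kcal/mol in electronic energy above the complex of the two partners at B3LYP-D3(BJ)/def2-SVP in the gas phase. Beside it stands a barrier of 19.5 kcal/mol in electronic energy above the complex of the two partners at ωB97M-V/def2-TZVP//B3LYP-D3(BJ)/def2-SVP in the gas phase.

C4-C6 and N2-C5 are again the bonds to look at. 76% into the stretch of the path in which the bonds change, the electronic energy at B3LYP-D3(BJ)/def2-SVP in the gas phase stands at 14.9 kcal/mol below the complex of the two partners; C4-C6 is 1.80 Å long (bond order 0.85), N2-C5 is 1.80 Å long (0.81). The path goes on beyond the point at 76% of that stretch: the energy there is still 36.8 kcal/mol above the minimum at the product end of the path. For the whole step the calculation finds a reaction energy that comes to -51.7 kcal/mol in electronic energy between the minima at the two ends of the path at B3LYP-D3(BJ)/def2-SVP in the gas phase.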